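How high is the barrier when one aromatic ring swings past another about the single bond that joins them? The answer starts from the drawing, and two drawings stand side by side here: `C(N[C@H](C)c1cc(on1)C)(c1[c:6]([c:3]([cH:7][nH]1)-[c:8]1[c:4]2c(nc(C(F)(F)F)c[cH:5]2)[nH][cH:2]1)C)=O`, molecule A, and `[CH3:10][c:17]1[c:14](-[c:16]2[c:13]3c(cc([s:9]3)CNCCCC(O)=O)cc[cH:12]2)[cH:18]ccc1`, molecule B. OrbMol v2 (a neural network potential) gave both energies and geometries. In molecule A the bond C8-C3 links two five-membered rings, each holding a ring nitrogen with its hydrogen, and the ring of C8 is fused to a pyridine ring. In molecule B the bond C14-C16 links a benzene ring to the six-membered ring of a benzothiophene. The step, each time, is a biaryl-type turn through the plane. Alike at the moving part are the flanks: each axis has a methyl group on one ring and a ring fusion on the other. The difference there lies in the rings themselves, with five-membered rings meeting in molecule A, six-membered rings meeting in molecule B, and the ring sulfur S9 sitting directly on C13.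

Of the four atoms beside the axis of molecule A, C6 bears a methyl group, C7 bears a hydrogen, C4 belongs to a fused ring and C2 bears a hydrogen. The atom C2 lies between C8 and a ring nitrogen, and C7 lies between C3 and the other ring nitrogen. In the flat form of molecule A C4 lines up with C7, and C2 with C6. The angle between the two ring planes of molecule A goes from about 35° in the form it leaves to 1° at the transition state and to about 40° in the form it reaches. The hydrogen H5 sits on the pyridine carbon bonded to C4, and H7 sits directly on C7. On the edge where C4 of molecule A faces C7, the closest contact at the saddle point is H5···H7 at 2.02 Å.

Around C14-C16 of molecule B, C17 bears a methyl group, C18 bears a hydrogen, C13 belongs to a fused ring and C12 bears a hydrogen. In the flat form of molecule B C17 lines up with C12, and C18 with C13. The twist of one ring against the other of molecule B goes from about 55° in the form it leaves to 1° at the saddle point and to about 70° in the form it reaches. The torsion angle C17-C14-C16-C13 of molecule B is -178° at the transition state. The hydrogen H10 belongs to the methyl group on C17, H12 sits on C12, and H18 sits on C18. Where C17 of molecule B passes C12, the nearest approach is H10···H12 at 1.91 Å. Where C18 of molecule B passes C13, the nearest approach is H18···S9 at 2.15 Å. At the transition state C14-C16 of molecule B comes to 1.51 Å; it is 1.49 Å in the form it leaves and 1.49 Å in the form it reaches. The angle C17-C14-C16 of molecule B moves from 121° through 126° at the saddle point to 122°.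

The potential was built to copy ωB97M-V in def2-TZVPD. With the geometry of both passages read, the energies of the same two motions follow. Numbers mean gas-phase electronic energy, measured from the first minimum. The calculation yields a saddle point 1.6 kcal/mol above the start for molecule A and a climb of 15.6 kcal/mol to the saddle point for molecule B. A single starting conformer stands behind each barrier. The end minus the start of molecule A comes to 0.3 kcal/mol, and the two count as level. Each molecule has a single located saddle point here, and others may exist. End minus start of molecule B comes to 0.3 kcal/mol, and the two count as level. From molecule A to molecule B the barrier goes up by 14.0 kcal/mol. Molecule A also carries a trifluoromethyl group on its pyridine ring and an amide leading to a methylisoxazole ring, while molecule B carries an amino acid chain on its thiophene ring. These molecules differ in more than the groups next to the axis.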